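Question: in the step `CC[C@H:5](COC(C)=O)[C:7](=O)[N:4]=[N+:9]=[N-:1]>>CC[C@H:5](COC(C)=O)[N:4]=[C:7]=O.[N:9]#[N:1]`, how far along its path does the saddle point lie, how does that go with the reaction energy, and does this step go with its class?

The bond to be made is C5-N4, and the bonds to be broken are C5-C7 and N4-N9. As drawn, from left to right, this step is a Curtius rearrangement.

The reactant `CC[C@H:5](COC(C)=O)[C:7](=O)[N:4]=[N+:9]=[N-:1]` is an acyl azide. Its carbonyl carbon C7 carries the carbonyl oxygen, the stereocentre C5 and the chain N4, N9, N1, which is drawn with a positive charge on N9 and a negative charge on N1. Two products stand on the right: the isocyanate `CC[C@H](COC(C)=O)N=C=O` and dinitrogen `N#N`.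

The labelled atoms can be followed across the arrow. The C5-C7 bond breaks and the C5-N4 bond forms, so C5 passes from the carbonyl carbon to the nitrogen bonded to it. The N4-N9 bond breaks, and this leaves N9 and N1 as a neutral molecule. Two further bonds stay in place and change their order. C7-N4, single in the acyl azide, rises to a double bond. N9-N1, double in the azide chain, becomes the triple bond of dinitrogen. C7 keeps its oxygen and ends up with two double bonds, one to N4 and one to that oxygen. Both products are drawn without formal charges.

C5 is the atom that moves, and it bears a hydrogen, an ethyl group and an acetoxymethyl group, which is a methylene carrying the oxygen of an acetate ester. All three stay on C5 from left to right. On the left, C5 has three carbon neighbours; on the right, it has two carbon neighbours and N4. The stereo mark at C5 is the same on both sides as drawn, with N4 written in the place that C7 held. The ester oxygen sits on the methylene next to C5.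

Energies are electronic, at B3LYP-D3(BJ)/def2-SVP in the gas phase, counted from the minimum at the reactant end of the path; how far a bond has come means the share made of its change in Wiberg bond order between the path's two ends. The barrier comes to 33.8 kcal/mol, the reaction energy to -47.3 kcal/mol. The saddle point in numbers: C5-N4 2.19 Å (bond order 0.16), C5-C7 1.60 Å (bond order 0.76) and N4-N9 1.80 Å (bond order 0.47). On the mean the three forming and breaking bonds have come 34% of their way at the saddle point; the 165 steps of its class computed alike show a median of 35%, eight of ten between 33% and 36%: this step lies at the lower edge of that span, within a point of its end. Halved at the median of their reaction energies, -47.7 kcal/mol, these steps show a median of 35% at the saddle points of the more downhill half and of 35% in the other half: within a point of each other: in this class the two halves do not part; this step is of the less downhill half. Beside two other classes computed alike, from the most downhill on, each with its median reaction energy and the median of how far the bonds have come at its saddle points: this step's class, 165 steps: -47.7 kcal/mol, 35%; a [2+2] cycloaddition of a ketene with an alkene to a cyclobutanone, 53 steps: -28.4 kcal/mol, 41%; a 1,3-dipolar cycloaddition of nitrous oxide to an alkene, 71 steps: +0.9 kcal/mol, 42%. On a next step of this step's class allow for 2 points to either side of the class's median: eight of ten or more of its steps lie within that. With the geometries unchanged, a better level, ωB97M-V/def2-TZVP, gives this step a barrier of 25.7 kcal/mol and a reaction energy of -55.0 kcal/mol. At ωB97M-V/def2-TZVP the median reaction energy for this step's class would be about -56 kcal/mol in place of -47.7 kcal/mol. At ωB97M-V/def2-TZVP the median reaction energy for the 1,3-dipolar cycloaddition of nitrous oxide to an alkene would be about -5 kcal/mol in place of +0.9 kcal/mol, so over half of the steps counted for it are downhill, not uphill.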